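`CO[c:4]1o[cH:7][cH:2][cH:1]1.c1csc([CH:8]=[O:3])c1>>CO[C@@:4]12O[C@@H:7]([CH:2]=[CH:1]1)[C@@H:8](c1cccs1)[O:3]2`

`CS[c:4]1o[cH:7][cH:2][cH:1]1.c1csc([CH:8]=[O:3])c1>>CS[C@:4]12O[C@H:7]([CH:2]=[CH:1]1)[C@H:8](c1cccs1)[O:3]2`

The two reactions drawn here belong to one class: read from left to right, each is a hetero-Diels-Alder reaction of a diene with a heterodienophile.

The methoxy member and the methylthio member start from the same aldehyde, `[O:3]=[CH:8]c1cccs1`: a thiophene ring with an aldehyde group on the carbon next to sulfur. Its aldehyde carbon is C8 and its oxygen is O3. The other partner in each reaction is a furan, a five-membered ring of C4, C1, C2, C7 and one oxygen, with C4-C1 and C7-C2 drawn as double bonds. Two new bonds form, C7-C8 and C4-O3, and these join the aldehyde across the two ends of the diene. No link between two atoms is lost. C8-O3, C7-C2 and C1-C4 each drop to a single bond, and C2-C1 rises to a double bond. The one change between the members is the group on C4: a methoxy group in the methoxy member, a methylthio group in the methylthio member. It sits directly on a reacting atom: C4 is one end of the new bond to O3. Each product is a bridged bicycle: a six-membered ring of C4, C1, C2, C7, C8 and O3, with the furan oxygen spanning C4 and C7. The thiophene ring stays on C8.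

Two barriers that lie 1.0 kcal/mol or less apart count as too close to call; both members' barriers are counted from the separated molecules; the geometries come from the gas phase for both media; the barriers are given in electronic energy, all of them at B3LYP-D3(BJ)/def2-SVP.

The methoxy member comes to a barrier of 15.8 kcal/mol in the gas phase, the methylthio member to one of 21.6 kcal/mol; the methoxy member's is the lower by 5.8 kcal/mol.

The barriers in a conductor-like polarizable continuum model of toluene are 16.7 kcal/mol for the methoxy member and 22.3 kcal/mol for the methylthio member: the two lie 5.6 kcal/mol apart, and the methoxy member has the lower barrier.

Set against the gas phase, the conductor-like model of toluene moves the methoxy member's barrier by +0.9 kcal/mol and the methylthio member's by +0.7 kcal/mol; taken as the methylthio member's barrier less the methoxy member's, the gap is +5.8 kcal/mol in the gas phase and +5.6 kcal/mol in the conductor-like model of toluene, a move of 0.2 kcal/mol.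

Across 507 counted pairs of 515 reactions in this class, the sizes of the moves have these medians: 0.5 kcal/mol for a barrier, 0.3 kcal/mol for a gap; for eight of ten gaps the move is 0.7 kcal/mol or less; where the gap is called in the gas phase, in 355 pairs, the order holds in the conductor-like model of toluene in 337, turns in none and is too close to call in 18; this pair is among those counted.

With a further pair of the class in view, the gap in the gas phase carries over to the conductor-like model of toluene as it is, within 0.7 kcal/mol in eight cases of ten; against a gap's 0.3 kcal/mol, a barrier's own median move is 0.5 kcal/mol: more, but not twice as much; how true the continuum model is lies outside these numbers.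

Here the gap moves by 0.2 kcal/mol, which is within the allowance of 0.7 kcal/mol; the order of the two holds, with the methoxy member the lower in the gas phase as in the conductor-like model of toluene.

How often such an estimate holds was counted on some computed cases of the class; for further cases it may hold less often.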